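In `Br[C:1]#[N+:6][O-:4].CN(C)C(=O)[C:2]#[N:9]>>CN(C)C(=O)[c:2]1[o:4][n:6][c:1](Br)[n:9]1` two bonds have to be made and none is drawn as broken: C1-N9 forms between the nitrile oxide carbon and the cyano nitrogen, and O4-C2 forms between the nitrile oxide oxygen and the cyano carbon. One reactant is bromonitrile oxide, a chain of four heavy atoms: bromine stands on C1, C1 is triple-bonded to N6, and N6 is single-bonded to O4. N6 carries a formal positive charge and O4 a formal negative charge. The two ends of the dipole, C1 and O4, are the atoms that take up the new bonds. The other reactant is dimethylcarbamoyl cyanide, a nitrile whose cyano group, C2 triple-bonded to N9, stands on the carbonyl carbon of a dimethylamide group. N9 is a terminal atom with no substituent. The triple bonds C1-N6 and N9-C2 of the reactants are ring bonds in the product, where the formal charges are gone. The product contains a new ring of five atoms: two carbons, two nitrogens and one oxygen. In this ring C1 bears the bromine and C2 bears the dimethylamide group.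

We have computed 33 reactions of this reaction's class ourselves and counted them into a card (a summary in numbers, counted over reactions of one class); as drawn, each of them is a 1,3-dipolar cycloaddition of a nitrile oxide to a nitrile; without exception they pair a nitrile oxide with a nitrile whose cyano group stands on a saturated carbon or an aromatic ring, a cyanoformate ester, a carbamoyl cyanide, a sulfonyl cyanide, or an N,N-disubstituted cyanamide; in all they have 8 to 11 non-hydrogen atoms. The setting: electronic energy, ωB97M-V/def2-TZVP//B3LYP-D3(BJ)/def2-SVP, the gas phase; a barrier is measured from the separated molecules. On the card the middle eight tenths of the barriers run from 8.6 kcal/mol to 14.1 kcal/mol, around a median of 10.7 kcal/mol. How far the median of the others carries as an estimate, the members show: left out in turn and given it, they are missed by 1.8 kcal/mol on the mean; for 61% of them it lies within two kcal/mol. For this reaction the estimate, the median of the other members, is 10.8 kcal/mol. For this reaction the calculation gives a barrier of 10.7 kcal/mol. Among the card's barriers this one lies inside the span that holds eight of ten. The estimate missed by 0.1 kcal/mol, too high; that is smaller than the card's mean error of 1.8 kcal/mol. At the saddle point, for C1-N9 the card's middle eight tenths run from 1.97 Å to 2.09 Å, the card's estimate is 2.03 Å, the calculated length 2.01 Å; for O4-C2 the card's middle eight tenths run from 2.19 Å to 2.51 Å, the card's estimate is 2.29 Å, the calculated length 2.27 Å.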